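Student: What happens to the bonds of this thiosulfinate, and how do I read its barrier?

Tutor: Begin with the groups on the reacting atoms in `CC(C)(C)[S@@:2](=[O:9])[S:4][CH2:8]C1OCCO1>>CC(C)(C)[S:2][OH:9].C1COC([CH:8]=[S:4])O1`, where a tert-butyl group stands on S2 and a dioxolane ring stands on C8. The step drawn here, read from left to right, is a syn elimination of a thiosulfinate over five centres, giving a thiocarbonyl compound and a sulfenic acid. In the reactant, S2 is a stereocentre as drawn and has three partners: the tert-butyl group, O9 through a double bond, and S4 through a single bond. S4 links S2 to C8, a methylene carbon. C8 bears H8, a second hydrogen, and the dioxolane carbon that lies between the two ring oxygens. H8 passes from C8 to O9: the H8-C8 bond breaks and the H8-O9 bond forms. The S4-S2 bond breaks as well, and this parts the molecule into two fragments. C8-S4 rises to a double bond, and S2-O9 drops to a single bond. The fragment holding S2 and O9 is the sulfenic acid `CC(C)(C)SO`, and the fragment holding C8 and S4 is the thiocarbonyl compound `S=CC1OCCO1`. The structures are the gas-phase ones throughout, and a solvent model is laid on them in single-point calculations; as its zero a barrier has the reactant at its lowest located minimum; one level serves throughout, B3LYP-D3(BJ)/def2-SVP, and the energies are electronic. This step's barrier is 19.5 kcal/mol in a conductor-like polarizable continuum model of acetonitrile and 18.8 kcal/mol in the SMD (solvation model based on density) continuum model of acetonitrile: the change of model shifts the barrier by -0.7 kcal/mol. Taking the 89 counted steps of the class together, this change of model moves the barrier by -0.5 kcal/mol in the median; -0.7 kcal/mol to -0.3 kcal/mol covers eight of ten steps; this step belongs to those counted and lies at the lower edge of that span. Should a further step of the class come up, the class's rule gives that step's barrier in the SMD model of acetonitrile as the one in the conductor-like model of acetonitrile less 0.5 kcal/mol; the margin that goes with the estimate is 0.2 kcal/mol, the span's greatest distance from the median; the margin is as wide as the shift scatters in the class and says nothing of a model's accuracy. This step's barrier by the rule is 19.5 kcal/mol less 0.5 kcal/mol, which is 19.0 kcal/mol; computed in the SMD model of acetonitrile, the barrier is 18.8 kcal/mol, a distance of 0.2 kcal/mol, inside the margin; the barrier in the conductor-like model of acetonitrile, left as it is, lies 0.7 kcal/mol from the value computed in the SMD model of acetonitrile. On the same geometries the more reliable ωB97M-V/def2-TZVP puts this step's gas-phase barrier 8.4 kcal/mol higher than B3LYP-D3(BJ)/def2-SVP does.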